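What does this bicyclic compound with a bromine and a phenyl group turn into, and how is the reaction energy of that step corrected?

Start from the drawing: `O=[C:8]1[C@H:4]2[CH:3]=[C:11](c3ccccc3)[C@@H:6]([O:2]1)[C:1](Br)=[CH:5]2>>O=[C:8]=[O:2].Br[c:1]1[cH:6][c:11](-c2ccccc2)[cH:3][cH:4][cH:5]1`.

As drawn, from left to right, this step is a retro-Diels-Alder loss of carbon dioxide from the bicyclic adduct of a 2-pyrone and an alkyne.

The reactant has two bridgehead carbons, C4 and C6, and each carries one hydrogen. Three bridges of two atoms join them: C3 and C11, C5 and C1, and the ester link of C8 and O2. The carbonyl carbon C8 is bonded to C4, and the ester oxygen O2 is bonded to C6. The bromine sits on C1 and the phenyl group on C11, and C6 lies between these two substituted carbons. C3 and C5, beside C4, each carry one hydrogen.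

Two bonds break: C4-C8 and C6-O2. The drawing shows no bond between atoms that are apart in the reactant. C8 already carries its carbonyl oxygen, and O2-C8 rises to a double bond, which makes the first product, carbon dioxide. The second product is a bromobiphenyl: a benzene ring made of C1, C5, C4, C3, C11 and C6, carrying the phenyl group and, meta to it, the bromine. C4-C3, C4-C5, C11-C6 and C6-C1, single in the reactant, gain double-bond character. C3-C11 and C5-C1, drawn double in the reactant, become bonds of the benzene ring.

Energies, geometries and harmonic frequencies alike come from B3LYP-D3(BJ)/def2-SVP, gas phase; in this class one molecule becomes two; the two reaction energies told here are taken between the separate, relaxed molecules of the two sides, as the product side's energy less the reactant side's.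

This step's reaction energy is -47.4 kcal/mol in electronic energy and -49.6 kcal/mol with zero-point energy: a correction of -2.2 kcal/mol.

Every vibration keeps some energy even at absolute zero, its zero-point energy; two molecules made from one have fewer vibrations together than the one had.

Over all 8,144 computed steps in which one molecule becomes two, whatever their class, none larger than 24 non-hydrogen atoms, the middle one of the corrections is -3.8 kcal/mol; four in five stay between -5.0 kcal/mol and -2.4 kcal/mol; without a class to go by, the estimate is the electronic reaction energy less 3.8 kcal/mol, give or take 1.4 kcal/mol.

Within the class, over 367 counted steps, the correction has its median at -2.1 kcal/mol; -2.4 kcal/mol to -1.6 kcal/mol holds four of five; the step told here stands inside that range.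

The class's rule gives a further step's reaction energy with zero-point energy as its electronic reaction energy less 2.1 kcal/mol, give or take 0.5 kcal/mol, that range's farthest reach from its median; a margin here is on the correction alone, not on the reaction energy's own accuracy.

On this step the coarser rule gives -51.2 kcal/mol against -49.6 kcal/mol computed: 1.6 kcal/mol apart, outside the coarser rule's margin of 1.4 kcal/mol.

By the class's median, -47.4 kcal/mol less 2.1 kcal/mol, the estimate for this step is -49.5 kcal/mol: a gap of 0.1 kcal/mol to the computed -49.6 kcal/mol, inside the class's margin of 0.5 kcal/mol; the nearer estimate is the class's.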